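`CC(C)([CH:4]=[O:2])[CH:1](N)[OH:3]`

Two reacting centres sit on one quaternary carbon that also bears two methyl groups: the aldehyde carbon C4, double-bonded to O2, and C1, which carries an amino group, the hydroxyl oxygen O3 with its hydrogen H3, and the hydrogen H1. The reaction as drawn is `CC(C)([CH:4]=[O:2])[CH:1](N)[OH:3]>>CC(C)([CH2:4][OH:2])[C:1](N)=[O:3]`. In this step a carbon-hydrogen bond forms, a hydrogen-oxygen bond forms, a carbon-hydrogen bond breaks, a hydrogen-oxygen bond breaks, a carbon-oxygen single bond becomes a double bond and a carbon-oxygen double bond becomes a single bond; the steps of its class, steps that start from one molecule, taken from two public data sets and computed anew, all share this pattern of bonds between the same elements. The class takes in which changing bonds share an atom and leaves out all else in a structure; in size the members go up to 10 non-hydrogen atoms. C1 and C4 have no bond to each other; the quaternary carbon alone links them, and the reactant is an open chain with no ring. C1-H1 breaks and C4-H1 forms, which carries H1 from one carbon to the other. O3-H3 breaks and O2-H3 forms, which carries H3 from one oxygen to the other. C1-O3 rises to a double bond and C4-O2 drops to a single bond. At the saddle point the reacting atoms form a ring of six atoms, running C1, H1, C4, O2, H3, O3 and back to C1. What is new in the product is an amide at C1, which now bears the amino group and the double bond to O3, and a primary alcohol at C4, which now bears the former H1 and the hydroxyl group made up of O2 and the former H3. Electronic energies in the gas phase, barriers from the minimum at the reactant end of the path; both levels on geometries from B3LYP-D3(BJ)/def2-SVP. This step's barrier is 49.4 kcal/mol at M06-2X/def2-TZVP and 48.7 kcal/mol at ωB97M-V/def2-TZVP: it moves by -0.7 kcal/mol. The class's own record, 80 steps computed alike: a median move of -0.9 kcal/mol, eight of ten from -1.5 kcal/mol to -0.3 kcal/mol: this step lies inside that span. With the median of the class added, the barrier at M06-2X/def2-TZVP met the one at ωB97M-V/def2-TZVP within 0.6 kcal/mol in eight of ten or more of the counted steps; the same sum and allowance serve for a next step computed alike. Taken as it is, this step's barrier at M06-2X/def2-TZVP misses the one at ωB97M-V/def2-TZVP by 0.7 kcal/mol; the sum with the median, 48.5 kcal/mol, is 0.2 kcal/mol off, within the allowance. The 80 steps counted include this step.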